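Which bonds have to be made and broken, between which labelled atoms, in the step `O=[C:2]([N:7]=[N+:9]=[N-:4])[C:3]1(c2cccc(Cl)c2)CC1>>[N:4]#[N:9].O=[C:2]=[N:7][C:3]1(c2cccc(Cl)c2)CC1`?

As drawn, from left to right, this step is a Curtius rearrangement.

C3-N7 forms, C3-C2 breaks and N7-N9 breaks. On the left stands a single molecule, an acyl azide. Its carbonyl carbon C2 carries the oxygen, the azide chain and C3. The chain runs from N7 through N9 to N4, with a formal positive charge on the middle atom N9 and a formal negative charge on the terminal atom N4. C3 is a member of a three-membered carbon ring whose other two members are methylene groups. C3 also bears a phenyl ring with chlorine at a meta position.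

On the right stand two molecules. One is dinitrogen, built from N4 and N9, and N9-N4 rises to a triple bond. The other is an isocyanate, in which C2 has just two neighbours, the oxygen and N7, each joined to it by a double bond. C2-N7 rises to a double bond. N7 holds C2 and N9 in the azide; in the isocyanate its two neighbours are C2 and C3. C3 passes from C2 to N7 and carries its ring and its chlorophenyl group with it. Neither product bears a formal charge.

Each reaction energy is taken between the separate, relaxed molecules of the two sides; both levels are run on one set of geometries, from B3LYP-D3(BJ)/def2-SVP; the energies are electronic, in the gas phase. For this step the calculation gives a reaction energy of -44.3 kcal/mol at B3LYP/def2-SVP and of -40.8 kcal/mol at B3LYP-D3(BJ)/def2-SVP: the reaction energy shifts by +3.5 kcal/mol. Within the class, over 224 counted steps, the shift has a median of +3.2 kcal/mol, eight of ten from +2.4 kcal/mol to +3.8 kcal/mol; this step, one of those counted, lies inside that span. With a further step of this class in hand, add 3.2 kcal/mol to the value at B3LYP/def2-SVP, and the result estimates that step's reaction energy at B3LYP-D3(BJ)/def2-SVP; 0.8 kcal/mol is the margin, that span's farthest reach from its median; that margin is on the change of level alone. Applied to this step, the rule turns -44.3 kcal/mol into -41.1 kcal/mol (plus 3.2 kcal/mol); at B3LYP-D3(BJ)/def2-SVP the calculation gives -40.8 kcal/mol; the difference, 0.3 kcal/mol, is inside the margin. B3LYP-D3(BJ)/def2-SVP puts this step's reaction energy too high: on the same geometries ωB97M-V/def2-TZVP gives -50.0 kcal/mol.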